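The forecaster could see the structures of this step, the bonds that change, the level and the medium. It could see none of the numbers of the calculation. The reasoning therefore has to start from the drawing.

The step under discussion is `[CH3:7][CH3:9].[H]/[N:1]=[C:5](/C)C(=C)C>>C=C(C)[C:5]1(C)[NH:1][CH2:7]1.[CH4:9]`. Partner A is `[CH3:7][CH3:9]`, which bears H7, C7 and C9, and partner B is `[H]/[N:1]=[C:5](/C)C(=C)C`, which bears N1 and C5. One product is a three-membered ring of two carbons and a nitrogen, and the other is methane. On partner A, C7-H7 and C7-C9 break, while H7-C9 forms in the same step. C7 then belongs to the new ring: C7-C5 and C7-N1 form, and C5-N1 drops to a single bond.

The forecaster reasoned that this step would ask a great deal of partner A. It argued that cleaving a carbon-carbon bond and shifting a hydrogen would cost an enormous amount of energy. The forecaster assumed that nothing on that side would stabilise the carbon fragment being generated. It thought that partner B would offer some help in accepting that fragment. The forecaster expected the ring closure to repay energy only once the new bonds had substantially formed, while the cost would be paid as the old bonds stretched. The forecaster concluded that the barrier would be about what cleaving an alkane carbon-carbon bond costs, with partial compensation from the incipient ring bonds.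

The forecaster expected both new bonds to be long at the transition state. It reasoned that C7-N1 would form ahead of C7-C5 because the nitrogen should be the more nucleophilic end and a tertiary C5 should be the more encumbered one. C7-N1 should therefore be the shorter of the two, with C7-C5 the longer. The forecaster judged that the old bonds would be largely broken and the new ones only partly formed, and it concluded that the transition state would be central.

The energies come next. For all that follows, unless something else is named, an energy here is an electronic energy at ωB97M-V/def2-TZVP on geometries from B3LYP-D3(BJ)/def2-SVP in the gas phase, and a barrier is counted from the separated molecules. Two figures describe the height of the saddle point. One is a 99.1 kcal/mol barrier in electronic energy above the separated molecules at B3LYP-D3(BJ)/def2-SVP in the gas phase. The second figure from the calculation is a 99.9 kcal/mol barrier in electronic energy above the separated molecules at ωB97M-V/def2-TZVP//B3LYP-D3(BJ)/def2-SVP in the gas phase. The blind forecast of 98.0 kcal/mol for the barrier in electronic energy above the separated molecules at ωB97M-V/def2-TZVP//B3LYP-D3(BJ)/def2-SVP in the gas phase came out 1.9 kcal/mol too low, which counts as a hit. For the whole step, the calculation has a reaction energy in electronic energy between the separate, relaxed molecules of the two sides at ωB97M-V/def2-TZVP//B3LYP-D3(BJ)/def2-SVP in the gas phase that comes to 15.6 kcal/mol.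

The barrier can also be examined partner by partner. At the saddle point, the electronic distortion energy of partner B at B3LYP-D3(BJ)/def2-SVP in the gas phase, 2.3 kcal/mol, is smaller than that of partner A, 104.7 kcal/mol. Between the two partners stands an electronic interaction energy of -7.8 kcal/mol between the two distorted partners at the transition state at B3LYP-D3(BJ)/def2-SVP in the gas phase. Across the frontier orbitals, the gap from the HOMO of partner A to the LUMO of partner B at B3LYP-D3(BJ)/def2-SVP, 8.4 eV, and the gap from the HOMO of partner B to the LUMO of partner A at B3LYP-D3(BJ)/def2-SVP, 8.5 eV, are about the same.

The geometry of the saddle point comes next, beginning at the nitrogen end of the ring. In the closed ring the calculation has C7-N1 at 1.47 Å at the product end of the path, and the saddle point has C7-N1 at 2.60 Å at the transition state. The forecast of 2.15 Å for C7-N1 came out 0.45 Å too short. The carbon end of the ring is the counterpart. The finished product has C7-C5 at 1.49 Å at the product end of the path, and the optimised saddle point has C7-C5 at 2.55 Å at the transition state. The forecast of 2.35 Å for C7-C5 came out 0.20 Å too short.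

Partner A supplies the remaining distances. Its two bonds to C7 start from C7-H7 at 1.10 Å at the reactant end of the path and C7-C9 at 1.53 Å. At the saddle point the computed structure has C7-H7 at 1.42 Å at the transition state and C7-C9 at 2.37 Å. The migrating hydrogen shows H7-C9 at 1.19 Å, with H7-C9 at 1.10 Å at the product end of the path.

Lengths of different bonds are hard to compare directly, and bond orders put them on one scale. For this comparison, bond orders are Wiberg bond orders in the IAO basis and charges are IAO charges, at B3LYP-D3(BJ)/def2-SVP. The path has a single stage. On the two bonds being given up, the bond order of C7-H7 at the transition state, 0.35, and that of C7-C9, 0.37, are about the same. On the two bonds closing the ring, the bond order of C7-C5 at the transition state, 0.10, and that of C7-N1, 0.11, are about the same. Expressed as progress, C7-H7 stands at 64% of its change in bond order at the transition state, and C7-C9 stands at 65% of its change in bond order. For the bond that delivers the hydrogen, H7-C9 stands at 63% of its change in bond order. The ring bonds stand apart from these: C7-N1 stands at 10% of its change in bond order, and C7-C5 stands at 11% of its change in bond order. Along the path C7-N1 lags behind C7-H7, and along the path C7-C5 lags behind C7-C9. Over all the bonds involved, on average the several forming and breaking bonds stand at 43% of their change in bond order at the transition state, with a synchronicity of 0.62 at the transition state. The blind forecast that the transition state would be central holds: this is a central transition state.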